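`N=[C:3]=[N:2]C/[CH:1]=[CH:5]\N`

The bonds change within a ring of four reacting atoms at the saddle point: C1, N2, C3 and C5. The starting molecule is `N=[C:3]=[N:2]C/[CH:1]=[CH:5]\N`, an open chain in which N2 and C3 belong to the carbodiimide end and C1 and C5 are the two carbons of the alkene that bears the amino group. One methylene carbon links N2 to C1.

What has to happen for the chain to become `[H]/N=[C:3]1/[N:2]2C[CH:1]2[CH:5]1N`? Two new bonds close: C5-C3 forms and C1-N2 forms. In the same step C5-C1 drops to a single bond, and N2-C3 drops to a single bond as well. The product as drawn is bicyclic, with N2 and C1 shared by both rings, and the terminal nitrogen stays doubly bonded to C3.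

At which level were the structures located? The saddle point and the minima on both sides of it were optimised at B3LYP-D3(BJ)/def2-SVP; every other level enters as a single point on those geometries. The convention for the energies comes next: unless something else is named, an energy here is an electronic energy at B3LYP-D3(BJ)/def2-SVP in the gas phase, and a barrier is counted from the minimum at the reactant end of the path.

What does the dispersion term do to the climb? In the calculation, at B3LYP-D3(BJ)/def2-SVP, in electronic energy, the D3(BJ) dispersion term lowers the barrier, counted from the minimum at the reactant end of the path, by 1.4 kcal/mol.

What does a change to M06-2X/def2-TZVP do to the number? Here going from B3LYP-D3(BJ)/def2-SVP to M06-2X/def2-TZVP//B3LYP-D3(BJ)/def2-SVP, in electronic energy in the gas phase, raises the barrier, counted from the minimum at the reactant end of the path, by 1.3 kcal/mol.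

And the change to ωB97M-V/def2-TZVP? For this saddle point, going from B3LYP-D3(BJ)/def2-SVP to ωB97M-V/def2-TZVP//B3LYP-D3(BJ)/def2-SVP, in electronic energy in the gas phase, lowers the barrier, counted from the minimum at the reactant end of the path, by 1.1 kcal/mol.

How high, then, is the barrier at each level in turn? Computed for this one step, on the geometries optimised at B3LYP-D3(BJ)/def2-SVP, the saddle point's and those of the minima on both sides, the barrier in electronic energy above the minimum at the reactant end of the path in the gas phase comes to 65.6 kcal/mol at B3LYP-D3(BJ)/def2-SVP, 67.0 kcal/mol at B3LYP/def2-SVP, 66.8 kcal/mol at M06-2X/def2-TZVP and 64.4 kcal/mol at ωB97M-V/def2-TZVP.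

Where does the bicyclic product lie relative to the open chain? The geometry's own level yields a reaction energy in electronic energy between the minima at the two ends of the path at B3LYP-D3(BJ)/def2-SVP in the gas phase that comes to 33.4 kcal/mol. With the dispersion term left out, the result is a reaction energy in electronic energy between the minima at the two ends of the path at B3LYP/def2-SVP//B3LYP-D3(BJ)/def2-SVP in the gas phase that comes to 34.2 kcal/mol. The next single points give a reaction energy in electronic energy between the minima at the two ends of the path at M06-2X/def2-TZVP//B3LYP-D3(BJ)/def2-SVP in the gas phase that comes to 26.1 kcal/mol. The remaining single points provide a reaction energy in electronic energy between the minima at the two ends of the path at ωB97M-V/def2-TZVP//B3LYP-D3(BJ)/def2-SVP in the gas phase that comes to 24.6 kcal/mol.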